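Let us start with what is drawn on the board: `C[Si](C)(C)/[CH:2]=[CH:3]/[O:6][CH2:5][CH:8]=[CH2:9]`. A trimethylsilyl group sits on C2, one end of a carbon-carbon double bond whose other end, C3, carries the ether oxygen O6. O6 is tied to the methylene carbon C5, and C5 is attached to the vinyl unit C8 and C9, with C9 as the terminal methylene. The product we are heading for is `C[Si](C)(C)[C@H:2]([CH2:9][CH:8]=[CH2:5])[CH:3]=[O:6]`.

Reading one drawing against the other, C2-C9 forms and O6-C5 breaks. C3-O6 rises to a double bond, and C5-C8 rises to a double bond. C2-C3 drops to a single bond, and C8-C9 drops to a single bond. At the transition state the reacting atoms make a ring of six atoms, and the shape we are looking at is the boat.

Before we look at any number, we let a forecaster speak who saw only these drawings. The forecaster reasoned that the six atoms would act as one cyclic array with no intermediate available, so it expected a path in one stage. It thought that the silyl group would matter mainly through its size, and it expected the boat to cost extra compared with the alternative arrangement. For the barrier it would therefore name a value typical of an unactivated aliphatic system, raised by that boat cost. The forecaster argued that loosening the ether bond should be easier than bringing the two terminal carbons within bonding distance, so the bond that breaks was expected to move ahead of the bond that forms. It pictured both changes as roughly midway at the top, so it expected a central transition state.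

Now we walk the path ourselves. Two conventions go on the board: by bond order is meant the Wiberg bond order in the IAO basis, and unless something else is named, an energy here is an electronic energy at B3LYP-D3(BJ)/def2-SVP in the gas phase, and a barrier is counted from the minimum at the reactant end of the path.

On the way up we watch the ether bond and the gap between the two carbon ends side by side: 25% into the stretch of the path in which the bonds change, the electronic energy at B3LYP-D3(BJ)/def2-SVP in the gas phase stands at 29.2 kcal/mol above the minimum at the reactant end of the path; C2-C9 is 2.55 Å long (bond order 0.15), O6-C5 is 1.82 Å long (0.58).

Where does the top lie? In the calculation the transition state lies at 39% of the stretch of the path in which the bonds change. On its location, the blind forecast that the transition state would be central holds: judged by how far the bond changes have come, the transition state is central.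

How high is it? The path's own summit comes out as a barrier of 31.6 kcal/mol in electronic energy above the minimum at the reactant end of the path at B3LYP-D3(BJ)/def2-SVP in the gas phase, and a single-point energy on the same geometry yields a barrier of 38.0 kcal/mol in electronic energy above the minimum at the reactant end of the path at ωB97M-V/def2-TZVP//B3LYP-D3(BJ)/def2-SVP in the gas phase. The blind forecast of 34.0 kcal/mol for the barrier in electronic energy above the minimum at the reactant end of the path at B3LYP-D3(BJ)/def2-SVP in the gas phase was 2.4 kcal/mol too high.

Beyond the summit we keep our eyes on the same two bonds, now on the product side: 74% into the stretch of the path in which the bonds change, the electronic energy at B3LYP-D3(BJ)/def2-SVP in the gas phase stands at 19.0 kcal/mol above the minimum at the reactant end of the path; C2-C9 is 1.99 Å long (bond order 0.73), O6-C5 is 2.36 Å long (0.07).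

What remains to ask is which bond moves when. For the breaking bond, O6-C5 reaches half of its change at 32% of the stretch of the path in which the bonds change; for the forming one, C2-C9 reaches half of its change at 55% of that stretch. As to the sequence, the blind forecast that O6-C5 would change before C2-C9 along the path holds: along the path C2-C9 lags behind O6-C5. And for the number of stages, the forecast that the path would run in one stage holds: along the path the bonds change in one stage.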